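Six atoms make up the ring in which the bonds change in `Cl/[CH:7]=[CH:9]/[CH:2]=[CH2:8].CO/[CH:5]=[CH:1]/C#N>>CO[C@H:5]1[C@@H:7](Cl)[CH:9]=[CH:2][CH2:8][C@@H:1]1C#N`: C7, C9, C2 and C8 of the diene, and C5 and C1 of the alkene. The diene is an open chain of four carbons, with double bonds at C9-C7 and C8-C2 joined by the single bond C2-C9. Its end atom C8 is a methylene carbon, its other end atom C7 carries a chlorine atom, and C9 and C2 are its inner carbons. The alkene has its double bond at C1-C5, with a cyano group on C1 and a methoxy group on C5, trans to each other as drawn. The path taken is the exo one, with the cyano group as reference. Two new carbon-carbon single bonds form: C8-C1 joins the methylene end to the carbon with the cyano group, and C7-C5 joins the carbon with the chlorine to the carbon with the methoxy group. C9-C7, C8-C2 and C1-C5 each drop to a single bond, and C2-C9 rises to a double bond. The product has a new ring of six carbons, in which C7, C5 and C1 stand in a row bearing chlorine, methoxy and cyano, and C8 is a ring methylene. We have computed 31 reactions of this reaction's class ourselves and counted them into a card (a summary in numbers, counted over reactions of one class); as drawn, each of them is a Diels-Alder reaction; all of them pair a 1-substituted open-chain diene with an (E)-1,2-disubstituted alkene; where a reaction has more than one path, the card counts the one that puts the dienophile's carbonyl or cyano group on its double bond exo (away from the diene's inner carbons) and places the carbon that bears it 1,3 to the diene's substituted carbon on the new ring; they have 10 to 11 non-hydrogen atoms in all. At ωB97M-V/def2-TZVP//B3LYP-D3(BJ)/def2-SVP in the gas phase, all energies are electronic; a barrier counts from the separated molecules. The card's barriers: median 20.1 kcal/mol; eight in ten from 17.6 kcal/mol to 25.6 kcal/mol. With each member left out in turn, the median of the others misses its barrier by 2.7 kcal/mol on the mean and comes within two kcal/mol for 45% of them. The other members' median gives this reaction 20.1 kcal/mol. This reaction's own calculation finds a barrier of 22.7 kcal/mol. That lies inside the span of the card's middle eight tenths. At 2.6 kcal/mol too low, the estimate's miss is about as large as the card's mean error of 2.7 kcal/mol. The card tells the two forming bonds by their length: in each of its reactions the shorter one and the longer one; at the saddle point, in eight of ten of the card's reactions the shorter forming bond (C8-C1 here) measures between 2.10 Å and 2.20 Å; the card's estimate is 2.14 Å, the calculated length 2.20 Å; in eight of ten of the card's reactions the longer forming bond (C7-C5 here) measures between 2.25 Å and 2.41 Å; the card's estimate is 2.34 Å, the calculated length 2.24 Å.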